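`[N-:2]=[N+:6]=[O:3].CS(=O)(=O)[C:8](C)=[CH2:1]`

Ring of the reacting atoms at the saddle point: five atoms, N2, N6, O3, C1 and C8, in this step as drawn: `[N-:2]=[N+:6]=[O:3].CS(=O)(=O)[C:8](C)=[CH2:1]>>CS(=O)(=O)[C@:8]1(C)[N:2]=[N:6][O:3][CH2:1]1`. As drawn, from left to right, this step is a 1,3-dipolar cycloaddition of nitrous oxide to an alkene.

Reading the drawing: N2 and O3 are the two ends of a three-atom chain, with N6 in the middle. C8 carries a methyl group and the methylsulfonyl group, and C1 is the methylene end of the alkene. Two bonds form, O3-C1 and N2-C8, so the oxygen end of the chain goes onto the methylene carbon and the nitrogen end onto the substituted carbon. C1-C8 drops to a single bond, and O3-N6 drops to a single bond as well.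

Note to self on the setup: the saddle point and the minima on both sides were optimised at B3LYP-D3(BJ)/def2-SVP, and every other level below is a single point on those geometries. Open questions: how high is the barrier at each level, what is the reaction energy at each, and how big is the shift against the geometry's own level?

Reference numbers come before any of the others. The setting, unless another is named: electronic energy, B3LYP-D3(BJ)/def2-SVP, the gas phase, with a barrier measured from the separated molecules. The calculation places the saddle point at a barrier of 23.5 kcal/mol at B3LYP-D3(BJ)/def2-SVP in the gas phase, in electronic energy, above the separated molecules. For the step as a whole, the entry is a -8.2 kcal/mol reaction energy at B3LYP-D3(BJ)/def2-SVP in the gas phase, in electronic energy, between the separate, relaxed molecules of the two sides.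

Now swap the basis set alone: here the saddle point stands at a barrier of 22.0 kcal/mol at B3LYP-D3(BJ)/6-31G(d)//B3LYP-D3(BJ)/def2-SVP in the gas phase, in electronic energy, above the separated molecules. The two sides of the step are separated by a -11.3 kcal/mol reaction energy at B3LYP-D3(BJ)/6-31G(d)//B3LYP-D3(BJ)/def2-SVP in the gas phase, in electronic energy, between the separate, relaxed molecules of the two sides. In electronic energy in the gas phase, the change from B3LYP-D3(BJ)/def2-SVP to B3LYP-D3(BJ)/6-31G(d)//B3LYP-D3(BJ)/def2-SVP lowers the barrier, counted from the separated molecules, by 1.5 kcal/mol.

Next on the same basis set, the saddle point comes with a barrier of 28.2 kcal/mol at B3LYP/6-31G(d)//B3LYP-D3(BJ)/def2-SVP in the gas phase, in electronic energy, above the separated molecules. For the whole step I note a -5.8 kcal/mol reaction energy at B3LYP/6-31G(d)//B3LYP-D3(BJ)/def2-SVP in the gas phase, in electronic energy, between the separate, relaxed molecules of the two sides. In electronic energy in the gas phase, the change from B3LYP-D3(BJ)/def2-SVP to B3LYP/6-31G(d)//B3LYP-D3(BJ)/def2-SVP raises the barrier, counted from the separated molecules, by 4.7 kcal/mol.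

Staying with this basis set, the saddle point now comes out with a barrier of 26.9 kcal/mol at M06-2X/6-31G(d)//B3LYP-D3(BJ)/def2-SVP in the gas phase, in electronic energy, above the separated molecules. Its entry for the step is a -16.2 kcal/mol reaction energy at M06-2X/6-31G(d)//B3LYP-D3(BJ)/def2-SVP in the gas phase, in electronic energy, between the separate, relaxed molecules of the two sides. In electronic energy in the gas phase, the change from B3LYP-D3(BJ)/def2-SVP to M06-2X/6-31G(d)//B3LYP-D3(BJ)/def2-SVP raises the barrier, counted from the separated molecules, by 3.4 kcal/mol.

Last on my page, with both parts of the name new, the calculation arrives at a barrier of 29.4 kcal/mol at ωB97X-D/6-311+G(d,p)//B3LYP-D3(BJ)/def2-SVP in the gas phase, in electronic energy, above the separated molecules. Between the two sides stands a -9.5 kcal/mol reaction energy at ωB97X-D/6-311+G(d,p)//B3LYP-D3(BJ)/def2-SVP in the gas phase, in electronic energy, between the separate, relaxed molecules of the two sides. In electronic energy in the gas phase, the change from B3LYP-D3(BJ)/def2-SVP to ωB97X-D/6-311+G(d,p)//B3LYP-D3(BJ)/def2-SVP raises the barrier, counted from the separated molecules, by 5.9 kcal/mol.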